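How far does the barrier of this ring closure move between two kinds of calculation, and what should I allow for on a next step of the same class?

Start with the groups on the four reacting carbons in the drawing: `C[C:2](=[CH:8]/N)/[C:5](N)=[CH:3]\C>>C[C@@:2]12[C@@H:8](N)[C@:5]1(N)[C@@H:3]2C`. The steps of one class all share one pattern of changing bonds between the same elements; in this step two carbon-carbon bonds form and two carbon-carbon double bonds become single bonds; the members are steps that start from one molecule, taken from a public data set and computed anew. The sorting looks at the changing bonds and at which of them share an atom, at nothing beyond in the molecule; the members hold up to 9 non-hydrogen atoms.

The reactant is a diene, a chain of four carbons in the order C8, C2, C5, C3, with a double bond at each end of the chain and a single bond between C2 and C5. C8 carries an amino group and one hydrogen, and its neighbour C2 carries a methyl group. C5 carries the second amino group, and C3, at the other end of the chain, carries one hydrogen and the second methyl group. The new bond C5-C8 joins the inner carbon with its amino group to the chain end with the other amino group. The new bond C2-C3 joins the inner carbon with its methyl group to the chain end with the other methyl group. C2-C8 drops to a single bond, and C5-C3 drops to a single bond. The product has two three-membered rings that share one carbon-carbon bond, with C2 and C5 at the ends of that shared bond and C8 and C3 as the ring carbons outside it. All four ring carbons are drawn as stereocentres.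

Electronic energies in the gas phase, barriers from the minimum at the reactant end of the path; both levels on geometries from B3LYP-D3(BJ)/def2-SVP. 76.1 kcal/mol at M06-2X/def2-TZVP, 77.1 kcal/mol at ωB97M-V/def2-TZVP: this step's barrier moves by +1.0 kcal/mol between the two. In its class, 53 steps computed alike, the same change comes to -0.8 kcal/mol in the median and to between -2.1 kcal/mol and +1.3 kcal/mol in eight of ten: this step lies inside that span. Here the allowance outweighs the class's median move, -0.8 kcal/mol; for a next step of this class computed alike, add the class's median to its barrier at M06-2X/def2-TZVP and allow 2.1 kcal/mol either way for the barrier at ωB97M-V/def2-TZVP: eight of ten or more of the counted steps lay inside. If nothing is added, this step's barrier at M06-2X/def2-TZVP is 1.0 kcal/mol off the one at ωB97M-V/def2-TZVP; the class's median added gives a sum of 75.3 kcal/mol, 1.8 kcal/mol away: within the allowance; on this step the median added makes the miss larger, not smaller. The 53 steps counted include this step.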